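Start with what sits on the reacting atoms. The alkyne `[CH:5]#[C:2]C(C)(C)c1cccc(OC)c1` has two carbons in its triple bond: C5 carries a single hydrogen, and C2 carries a carbon with two methyl groups and a benzene ring, which has a methoxy group on it. The partner `[Cl:4][C:1][Cl:6]` is one carbon, C1, with two chlorines on it, Cl4 and Cl6, and nothing else. Written out with labels, the reaction is `[Cl:4][C:1][Cl:6].COc1cccc(C(C)(C)[C:2]#[CH:5])c1>>COc1cccc(C(C)(C)[C:2]2=[CH:5][C@:1]2([Cl:4])[Cl:6])c1`. As drawn, from left to right, this step is an addition of a singlet carbene to an alkyne (a cyclopropene forms). Two bonds form, C1-C5 and C1-C2. The triple bond C5-C2 is drawn as a double bond on the right. Both chlorines stay on C1 in the drawing. The drawn product has a three-membered ring.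

From these structures the forecaster reasoned that C1 would lean toward one alkyne carbon and that the second bond would close afterwards. It argued that bonding at C5 would leave positive character on C2. The tertiary alkyl group on C2 should stabilise that character. So C1-C5 was expected to run ahead of C1-C2. The forecaster expected a low but real barrier above the complex of the two partners. The forecaster reasoned that a strongly exothermic step should have an early transition state. It pictured one transition state on a path that would run in two stages, with C1-C5 building and C1-C2 closing afterwards.

Now the calculation. In all that comes next, barriers are counted from the complex of the two partners; unless something else is named they are given in electronic energy, in the gas phase, at B3LYP-D3(BJ)/def2-SVP. Likewise, by bond order is meant the Wiberg bond order in the IAO basis, by charge the IAO charge. At C1, 25% into the stretch of the path in which the bonds change, the electronic energy at B3LYP-D3(BJ)/def2-SVP in the gas phase stands at 3.2 kcal/mol above the complex of the two partners; C1-C5 is 2.70 Å long (bond order 0.17), C1-C2 is 2.35 Å long (0.16).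

Where does the transition state lie? The transition state lies at 35% of the stretch of the path in which the bonds change. How high is that point? The calculation finds a 6.9 kcal/mol barrier in electronic energy above the complex of the two partners at ωB97M-V/def2-TZVP//B3LYP-D3(BJ)/def2-SVP in the gas phase. The path itself carries a 3.5 kcal/mol barrier in electronic energy above the complex of the two partners at B3LYP-D3(BJ)/def2-SVP in the gas phase. The blind forecast of 9.0 kcal/mol for the barrier in electronic energy above the complex of the two partners at B3LYP-D3(BJ)/def2-SVP in the gas phase was 5.5 kcal/mol too high. Concerning the position of the transition state, the blind forecast that the transition state would be early holds: judged by how far the bond changes have come at the transition state, 24% on average (under 40% early, over 60% late), the transition state is early; the per cent of the stretch says where it lies on the way, which is another measure.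

Do C1-C5 and C1-C2 change one after the other? C1-C5 reaches half of its change at 53% of the stretch of the path in which the bonds change, and C1-C2 reaches half of its change at 48% of that stretch. The blind forecast that C1-C5 would change before C1-C2 along the path is one that the numbers lean against: apart from nearly equal bond orders early on, they put C1-C2 ahead, though not by enough on every measure for a firm call. As for the shape of the path, the forecast that the path would run in two stages does not hold: the path runs in one stage.

Turning to C1-C5 and C1-C2, 50% into the stretch of the path in which the bonds change, the electronic energy at B3LYP-D3(BJ)/def2-SVP in the gas phase stands at 0.8 kcal/mol above the complex of the two partners; C1-C5 is 2.45 Å long (bond order 0.47), C1-C2 is 1.89 Å long (0.55). At 50% of that stretch the path is not yet at its end: the energy there lies 68.7 kcal/mol above the minimum at the product end of the path. The calculation gives a reaction energy of -67.9 kcal/mol in electronic energy between the minima at the two ends of the path at B3LYP-D3(BJ)/def2-SVP in the gas phase.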